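How far apart do the barriers of this step lie between two kinds of calculation, and what should I allow for on a next step of its class? Let us begin with what sits on the reacting atoms in `C[C:4](C)=[CH:8]N.N[CH:6]=[O:9]>>C[C:4]1(C)[O:9][C@H:6](N)[C@@H:8]1N`: C4 carries two methyl groups, C8 carries an amino group and a hydrogen, and C6 also carries an amino group and a hydrogen. In this step a carbon-carbon bond forms, a carbon-oxygen bond forms, a carbon-carbon double bond becomes a single bond and a carbon-oxygen double bond becomes a single bond; the steps of its class, steps that start from two molecules, taken from a public data set and computed anew, all share this pattern of bonds between the same elements. The sorting looks at the changing bonds and at which of them share an atom, at nothing beyond in the molecules; the members hold up to 10 non-hydrogen atoms. One molecule is an enamine, with its carbon-carbon double bond between C4 and C8. The other is formamide, with its carbon-oxygen double bond between C6 and O9. Two new bonds form in this step: C8-C6 joins the two carbons, and C4-O9 joins the oxygen to the carbon with the two methyl groups. C4-C8 drops to a single bond, and C6-O9 drops to a single bond. At the saddle point, C4, C8, C6 and O9 form a ring of four reacting atoms. The product is an oxetane, its new ring running C4, O9, C6, C8. C4 now bears O9 beside its two methyl groups, C6 bears both O9 and C8, and C6 and C8 are drawn as stereocentres. The geometries come from B3LYP-D3(BJ)/def2-SVP; the barriers, electronic energies in the gas phase, count from the separated molecules. Between B3LYP/def2-SVP and B3LYP-D3(BJ)/def2-SVP this step's barrier moves by -6.0 kcal/mol: from 60.4 kcal/mol to 54.4 kcal/mol. For that change the class's median is -5.7 kcal/mol over 193 steps computed alike; eight of ten lie between -7.1 kcal/mol and -4.8 kcal/mol; this step lies inside that span. For a next step of this class computed alike, add the class's median to its barrier at B3LYP/def2-SVP and allow 1.4 kcal/mol either way for the barrier at B3LYP-D3(BJ)/def2-SVP: eight of ten or more of the counted steps lay inside. With nothing added this step's barriers at B3LYP/def2-SVP and at B3LYP-D3(BJ)/def2-SVP lie 6.0 kcal/mol apart; with the median added the sum reads 54.7 kcal/mol and misses by 0.3 kcal/mol: within the allowance. This step belongs to the 193 steps counted.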